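The aldehyde `C[CH:3]=[O:8]` carries a methyl group and a hydrogen on its carbonyl carbon C3, and O8 is the carbonyl oxygen. In the amide `N[CH:2]=O`, the carbon C2 bears an amino group, a carbonyl oxygen and the hydrogen H2. The reaction as drawn is `C[CH:3]=[O:8].N[CH:2]=O>>C[CH:3]([OH:8])[C:2](N)=O`.

Read from the drawing, C3-C2 forms, O8-H2 forms and C2-H2 breaks, while C3-O8 drops to a single bond. The product keeps the amide group whole: C2 bears its amino group and its carbonyl oxygen, and C3 has taken the place of H2 on it. On the other side of the new bond, C3 bears the methyl group and its hydrogen, and O8 is now a hydroxyl oxygen carrying the former H2. The reacting atoms C3, C2, H2 and O8 form a ring of four atoms at the transition state. The drawing fixes the bookkeeping of the step and leaves its energy and its timing open. The discussion below keeps apart what the drawing shows, what was anticipated from it and what the calculation supplies.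

The forecaster pictured the ring of four atoms as the weak point of the step. It reasoned that the hydrogen would have to move along a badly bent line between a carbon and an oxygen. The forecaster argued that neither partner would help much because C2 was itself a carbonyl carbon and no natural nucleophile. The forecaster concluded that the barrier would stand above those of ordinary polar additions. The forecaster expected C3-C2 to develop ahead of O8-H2 because the approach of the two carbons would bring the hydrogen within reach of the oxygen. The forecaster judged that the transition state should sit late because much bond reorganization would have to be paid for before the new O8-H2 bond could compensate. It assumed no intermediate, and it expected a path in one stage through one transition state.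

The calculation can now be followed along the path. For the numbers that come, the level is B3LYP-D3(BJ)/def2-SVP in the gas phase and the energies are given in electronic energy, unless something else is named; a barrier is counted from the complex of the two partners. The charges are IAO charges and the bond orders are of Wiberg's kind, in the IAO basis.

Where do the atoms of the ring stand on the way to the saddle point? 26% into the stretch of the path in which the bonds change, the electronic energy at B3LYP-D3(BJ)/def2-SVP in the gas phase stands at 59.7 kcal/mol above the complex of the two partners; C3-C2 is 2.11 Å long (bond order 0.09), O8-H2 is 1.70 Å long (0.01), C2-H2 is 1.11 Å long (0.66).

The next question is the place of the saddle point itself. The transition state lies at 48% of the stretch of the path in which the bonds change. And what do the three bonds look like there? 48% into the stretch of the path in which the bonds change, the electronic energy at B3LYP-D3(BJ)/def2-SVP in the gas phase stands at 84.0 kcal/mol above the complex of the two partners; C3-C2 is 2.06 Å long (bond order 0.33), O8-H2 is 1.32 Å long (0.25), C2-H2 is 1.50 Å long (0.22).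

How high is this point, stated as a barrier? The calculation puts the saddle point at a barrier of 84.0 kcal/mol in electronic energy above the complex of the two partners at B3LYP-D3(BJ)/def2-SVP in the gas phase. Beside that figure stands a barrier of 84.1 kcal/mol in electronic energy above the complex of the two partners at ωB97M-V/def2-TZVP//B3LYP-D3(BJ)/def2-SVP in the gas phase. On the height, the blind forecast of 58.0 kcal/mol for the barrier in electronic energy above the complex of the two partners at B3LYP-D3(BJ)/def2-SVP in the gas phase lies 26.0 kcal/mol under the calculated value.

The position of the saddle point comes next. The blind forecast that the transition state would be late does not hold: judged by how far the bond changes have come, the transition state is central. At the transition state, C2-H2 is further along than C3-C2, and at the transition state, C2-H2 is further along than O8-H2.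

Do the bonds change together or one after the other? Each bond can be dated by the place where its change is done by equal parts. C3-C2 reaches half of its change at 54% of the stretch of the path in which the bonds change, and O8-H2 reaches half of its change at 55% of that stretch. C2-H2 reaches half of its change at 37% of that stretch. Concerning the sequence, the blind forecast that C3-C2 would change before O8-H2 along the path stays open: the calculation does not settle it. For the form of the path as a whole, the forecast that the path would run in one stage holds: the path has a single stage.

What remains is the far side of the saddle point, where the same three bonds can be read once more. 94% into the stretch of the path in which the bonds change, the electronic energy at B3LYP-D3(BJ)/def2-SVP in the gas phase stands at 22.5 kcal/mol above the complex of the two partners; C3-C2 is 1.92 Å long (bond order 0.78), O8-H2 is 0.97 Å long (0.85), C2-H2 is 2.30 Å long (0.00). The point at 94% of that stretch is not the path's end: its energy stands 30.5 kcal/mol above the minimum at the product end of the path. The step has a reaction energy in electronic energy between the minima at the two ends of the path at B3LYP-D3(BJ)/def2-SVP in the gas phase that comes to -8.0 kcal/mol.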